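As drawn, the dipole `C=C/[CH:2]=[N+:7](\C)[CH2-:6]` has two carbon ends joined through N7. C2 bears a hydrogen and a vinyl group and is drawn double-bonded to N7, which carries a methyl group and the formal positive charge. C6 is a bare methylene end with the formal negative charge. The partner `COC[C:1]#[CH:8]` has a triple bond between C1 and C8: C8 carries a hydrogen, and C1 carries a methoxymethyl group.

Each end of the first molecule can meet either end of the second, which gives two pairings. The substituted carbon at unsubstituted carbon path joins C2 to C8 and C6 to C1: `C=C/[CH:2]=[N+:7](\C)[CH2-:6].COC[C:1]#[CH:8]>>C=C[C@@H:2]1[N:7](C)[CH2:6][C:1](COC)=[CH:8]1`. The substituted carbon at substituted carbon path joins C2 to C1 and C6 to C8: `C=C/[CH:2]=[N+:7](\C)[CH2-:6].COC[C:1]#[CH:8]>>C=C[C@H:2]1[N:7](C)[CH2:6][CH:8]=[C:1]1COC`. On either path two bonds form and a five-membered ring closes. C2-N7 drops to a single bond, and the triple bond between C1 and C8 drops to a double bond. The vinyl group stays on C2 in both products, whereas C1 with its methoxymethyl group stands next to C6 in `C=C[C@H:2]1[CH:8]=[C:1](COC)[CH2:6][N:7]1C` and next to C2 in `C=C[C@@H]1C(COC)=CCN1C`.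

The forecaster reasoned that the main question would be whether the vinyl-bearing C2 and the methoxymethyl-bearing C1 must approach each other directly. It thought that the two groups would meet in the pairing of C2 with C1 and that they would stand on opposite forming bonds in the pairing of C2 with C8. The forecaster judged that the methoxymethyl group would perturb the triple bond too weakly for an electronic pull to decide matters. The forecaster expected that the substituted carbon at unsubstituted carbon path would have the lower barrier.

The level is ωB97M-V/def2-TZVP//B3LYP-D3(BJ)/def2-SVP in the gas phase and the energies are given in electronic energy, unless something else is named; a barrier is counted from the separated molecules. On the barriers, the blind forecast that the substituted carbon at unsubstituted carbon path would have the lower barrier does not hold: the barrier in electronic energy above the separated molecules at ωB97M-V/def2-TZVP//B3LYP-D3(BJ)/def2-SVP in the gas phase on the substituted carbon at unsubstituted carbon path, -1.5 kcal/mol, and that on the substituted carbon at substituted carbon path, -1.5 kcal/mol, are about the same. Expressed as a gap, the barrier in electronic energy above the separated molecules at ωB97M-V/def2-TZVP//B3LYP-D3(BJ)/def2-SVP in the gas phase of the substituted carbon at substituted carbon path and that of the substituted carbon at unsubstituted carbon path lie 0.0 kcal/mol apart, which counts as about the same. The substituted carbon at unsubstituted carbon path and the substituted carbon at substituted carbon path lie too close to name a winner.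

The remaining questions concern the two saddle points themselves. In each transition state the reacting atoms form a ring of five atoms. For the bonds and atoms of that ring, by bond order is meant the Wiberg bond order in the IAO basis, by charge the IAO charge, at B3LYP-D3(BJ)/def2-SVP. The transition state is early in both paths, and the two paths are about the same in the mean share of their change in bond order that the two forming bonds have made and the charge on C6, all at the transition state.

The contrast between the paths lies in the balance of the two forming bonds. The synchronicity at the transition state of the substituted carbon at unsubstituted carbon path, 0.96, is larger than that at the transition state of the substituted carbon at substituted carbon path, 0.79. At the transition state of the substituted carbon at unsubstituted carbon path, C6-C1 and C2-C8 are about equally far along.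

The charges on the ring carbons can be read side by side. The calculation places -0.11 e on C2 at the transition state of the substituted carbon at unsubstituted carbon path, -0.26 e on C8 and -0.09 e on C1. The rival path shows -0.13 e on C2 at the transition state of the substituted carbon at substituted carbon path, -0.09 e on C1 and -0.25 e on C8.

Both paths end in a closed ring, and the two products can be compared directly. The reaction energy in electronic energy between the separate, relaxed molecules of the two sides at ωB97M-V/def2-TZVP//B3LYP-D3(BJ)/def2-SVP in the gas phase on the substituted carbon at unsubstituted carbon path, -84.4 kcal/mol, and that on the substituted carbon at substituted carbon path, -84.7 kcal/mol, are about the same. For the barriers at the level of the geometries, the barrier in electronic energy above the separated molecules at B3LYP-D3(BJ)/def2-SVP in the gas phase on the substituted carbon at unsubstituted carbon path, -3.2 kcal/mol, and that on the substituted carbon at substituted carbon path, -3.6 kcal/mol, are about the same.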